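As drawn, the dipole `Cl[C:7]#[N+:1][N-:2]c1ccccc1` has chlorine on C7 and a phenyl group on N2, with N1 between them. In the 3-furyl member its partner is the terminal alkyne `[CH:6]#[C:9]Cc1ccoc1`: C6 bears hydrogen, and C9 bears a methylene group that carries a 3-furyl ring. In the methoxymethyl member the alkyne is `[CH:6]#[C:9]CCOC`, where C9 bears a two-carbon chain ending in a methoxy group. The reaction of the 3-furyl member is `Cl[C:7]#[N+:1][N-:2]c1ccccc1.c1cc(C[C:9]#[CH:6])co1>>Cl[c:7]1[n:1][n:2](-c2ccccc2)[c:9](Cc2ccoc2)[cH:6]1`: C7-C6 and N2-C9 form, and a ring of five atoms closes. The one change stands on C9, an atom that gains a bond, while the furyl ring and the ether oxygen lie further off.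

The forecaster reasoned that the chlorine would make the dipole somewhat electron-poor and the alkyne the donating partner. The forecaster judged the ether chain to be a slightly better donor, and it expected that ground alone to give the ether member a marginal edge. The forecaster argued that the flat furyl ring near the phenyl group on N2 would supply attractive dispersion that the flexible ether chain could not match as well. The forecaster expected this contact to outweigh the inductive difference. The forecaster expected the 3-furyl member to have the lower barrier, and it guessed the size of the gap.

Unless something else is named, barriers are counted from the separated molecules and given in electronic energy, in the gas phase, at ωB97M-V/def2-TZVP//B3LYP-D3(BJ)/def2-SVP. On the ordering of the two members, the blind forecast that the 3-furyl member would have the lower barrier holds: the barrier in electronic energy above the separated molecules at ωB97M-V/def2-TZVP//B3LYP-D3(BJ)/def2-SVP in the gas phase for the 3-furyl member, 3.2 kcal/mol, is lower than that for the methoxymethyl member, 5.2 kcal/mol. Across the change of group on C9, the barrier in electronic energy above the separated molecules at ωB97M-V/def2-TZVP//B3LYP-D3(BJ)/def2-SVP in the gas phase of the 3-furyl member lies 2.0 kcal/mol below that of the methoxymethyl member. The blind forecast of 0.8 kcal/mol for the gap by which the 3-furyl member would lie below the other, both barriers taken in electronic energy above the separated molecules at ωB97M-V/def2-TZVP//B3LYP-D3(BJ)/def2-SVP in the gas phase, came out 1.2 kcal/mol too small, which counts as a hit.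

The bonds to ask about at the transition states are N2-C9, which closes on the substituted carbon, and C7-C6, at the terminal carbon. The bond orders are of Wiberg's kind, in the IAO basis and the charges are IAO charges, at B3LYP-D3(BJ)/def2-SVP. As for position along the path, the transition state is early in both members. For the forming bonds and their four atoms, the two members are about the same in the mean share of their change in bond order that the two forming bonds have made, the charge on C7, the charge on N2, the charge on C6, the charge on C9 and the synchronicity, all at the transition state.

The step ends in the ring drawn as `Clc1cc(Cc2ccoc2)n(-c2ccccc2)n1` for one member and `COCCc1cc(Cl)nn1-c1ccccc1` for the other. At that end of the path, the reaction energy in electronic energy between the separate, relaxed molecules of the two sides at ωB97M-V/def2-TZVP//B3LYP-D3(BJ)/def2-SVP in the gas phase for the methoxymethyl member, -116.9 kcal/mol, and that for the 3-furyl member, -117.5 kcal/mol, are about the same. A second pair of barriers comes from the method that supplied the structures: the barrier in electronic energy above the separated molecules at B3LYP-D3(BJ)/def2-SVP in the gas phase for the 3-furyl member, -1.5 kcal/mol, is lower than that for the methoxymethyl member, 0.7 kcal/mol.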